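The reactant `C=[C:6](/[C:9](C)=[CH:8]\C)[NH2:7]` is an open chain. C6 carries the amino nitrogen N7 and a terminal methylene group, and it is joined to C9. C9 bears a methyl group and is drawn with a double bond to C8, which has a methyl group and one hydrogen of its own. The product `C=[C:6]1[C-:9](C)[C@H:8](C)[NH2+:7]1` holds N7, C6, C9 and C8 in a ring of four atoms.

Which bonds must change to get there? N7-C8 forms, and that closes the ring. C9-C8 drops to a single bond. In the drawn product N7 has a positive formal charge, and C9 has a negative formal charge next to C6, which keeps its methylene group.

What would one expect from these structures alone? The forecaster reasoned that a neutral amine adding to a carbon-carbon double bond with no group to take up the displaced electrons would create charge separation from nothing. It reasoned that the gas phase would offer no stabilization to the charged product, so the product should lie high above the reactant. The forecaster thought that sharing of the negative charge with the methylene carbon would be the only relief. It also expected the closing of a small ring to cost energy, and it expected the conjugated chain to have to twist before the nitrogen lone pair could reach C8. The forecaster concluded that the transition state should look like the product, that the path should run in one stage with no intermediate, and that the barrier should be very high.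

Two conventions are needed for following the path. For the energies, the level is B3LYP-D3(BJ)/def2-SVP in the gas phase and the energies are given in electronic energy, unless something else is named; a barrier is counted from the minimum at the reactant end of the path. For the bonds, the bond orders are of Wiberg's kind, in the IAO basis.

Where do nitrogen and carbon stand near the start of the stretch? The calculation finds that at 6% of the stretch of the path in which the bonds change the electronic energy at B3LYP-D3(BJ)/def2-SVP in the gas phase is 36.6 kcal/mol above the minimum at the reactant end of the path, with N7-C8 at 2.32 Å (bond order 0.07).

How high is the top of the path? The calculation gives a barrier of 67.8 kcal/mol in electronic energy above the minimum at the reactant end of the path at B3LYP-D3(BJ)/def2-SVP in the gas phase. On the same geometries it gives a barrier of 69.0 kcal/mol in electronic energy above the minimum at the reactant end of the path at ωB97M-V/def2-TZVP//B3LYP-D3(BJ)/def2-SVP in the gas phase. On the height: the blind forecast of 50.0 kcal/mol for the barrier in electronic energy above the minimum at the reactant end of the path at B3LYP-D3(BJ)/def2-SVP in the gas phase came out 17.8 kcal/mol too low.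

Where along the bond changes does that top lie? By the calculation, the transition state comes at 74% of the stretch of the path in which the bonds change. On the position: the blind forecast that the transition state would be late holds: judged by how far the bond changes have come, the transition state is late.

What does the new ring bond look like beyond the top, close to the product end? The calculation finds that at 95% of the stretch of the path in which the bonds change the electronic energy at B3LYP-D3(BJ)/def2-SVP in the gas phase is 64.2 kcal/mol above the minimum at the reactant end of the path, with N7-C8 at 1.66 Å (bond order 0.82).

Does anything interrupt the path between its two ends? On the shape: the blind forecast that the path would run in one stage holds: the path has a single stage.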